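`CC(=O)[C@@H:1]1[C:2](=O)[O:8][C:7]1=C(C)C`

Which bonds have to be made and broken here? Take C1-C2, O8-C7, C1-C7 and C2-O8, all four labelled in this reaction: `CC(=O)[C@@H:1]1[C:2](=O)[O:8][C:7]1=C(C)C>>CC(=O)[CH:1]=[C:7]=C(C)C.O=[C:2]=[O:8]`. The step drawn here, read from left to right, is a loss of carbon dioxide from a 4-alkylidene beta-lactone to an allene.

Start with the reactant, `CC(=O)[C@@H:1]1[C:2](=O)[O:8][C:7]1=C(C)C`. What do you see? A four-membered ring of C1, C2, O8 and C7. Walk round it with me. C1 carries a hydrogen and an acetyl group, and it is the stereocentre of the molecule. C2 is the lactone carbonyl carbon: it holds its exocyclic oxygen by a double bond and is joined to the ring oxygen O8. O8 links C2 to C7. And C7? It bears no hydrogen; outside the ring it has a double bond to a carbon with two methyl groups.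

Now the changes. How many bonds break? Two: C1-C2 is lost, and O8-C7 is lost. These are opposite sides of the ring. The other two sides remain: C1-C7 rises to a double bond, and C2-O8 rises to a double bond. Does a bond form between atoms that are apart in the reactant? None does: each pair bonded in the products is already bonded in the ring. The acetyl group and the two methyl groups stand outside the list of changing bonds.

What leaves? C2 and O8 with the exocyclic oxygen, as `O=C=O`. What remains is `CC(=O)[CH:1]=[C:7]=C(C)C`: C7 now bears two double bonds, one to C1 and one to the carbon with the two methyl groups, and C1 bears its hydrogen and acetyl group.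

Counted from the reactant at its lowest located minimum: electronic energies, gas phase, geometries from B3LYP-D3(BJ)/def2-SVP throughout. The barrier of this step: 40.4 kcal/mol at B3LYP-D3(BJ)/def2-SVP; 43.9 kcal/mol at ωB97M-V/def2-TZVP; the move, +3.5 kcal/mol. For that change the class's median is +3.8 kcal/mol over 39 steps computed alike; eight of ten lie between +3.2 kcal/mol and +4.4 kcal/mol; this step lies inside that span. A next step of this class computed alike: its barrier at B3LYP-D3(BJ)/def2-SVP plus the class's median, give or take 0.6 kcal/mol, is what to expect at ωB97M-V/def2-TZVP: it held in eight of ten or more of these steps. On this step itself 40.4 kcal/mol with the median added gives 44.2 kcal/mol, 0.3 kcal/mol from the 43.9 kcal/mol at ωB97M-V/def2-TZVP: within that allowance; without the median added the miss is 3.5 kcal/mol; this step is one of the 39 steps counted.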